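In `c1ccc([C:4]#[N+:7][S-:3])cc1` a phenyl group sits on C4, N7 stands between C4 and the terminal S3, and the formal charges lie on N7 (positive) and S3 (negative). In `Brc1ccc([C:5]#[CH:1])cc1` a para-bromophenyl group sits on C5, while C1 is the terminal alkyne carbon and carries a hydrogen. The reaction as drawn is `c1ccc([C:4]#[N+:7][S-:3])cc1.Brc1ccc([C:5]#[CH:1])cc1>>Brc1ccc(-[c:5]2[s:3][n:7][c:4](-c3ccccc3)[cH:1]2)cc1`. As drawn, from left to right, this step is a 1,3-dipolar cycloaddition of a nitrile sulfide to an alkyne. Two bonds form, C4-C1 and S3-C5. The drawn product holds a five-membered ring with sulfur and nitrogen as neighbours and an aryl group on each of two ring carbons. C4-N7 and C1-C5, each drawn triple on the left, stand inside that ring on the right.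

A single saddle point lies between the two ends of this step, and its height raises several questions. How high is it? From which starting point is that height counted? How does the number respond to a change of method on the same geometries, and to a surrounding medium? Unless something else is named, an energy here is an electronic energy at ωB97M-V/def2-TZVP on geometries from B3LYP-D3(BJ)/def2-SVP in the gas phase and a barrier is counted from the separated molecules. On that convention the step has a barrier of 11.6 kcal/mol in electronic energy above the separated molecules at ωB97M-V/def2-TZVP//B3LYP-D3(BJ)/def2-SVP in the gas phase.

The minimum at the reactant end of the path offers a second starting point, the complex of the two partners. From there the same saddle point has a barrier of 18.4 kcal/mol in electronic energy above the complex of the two partners at ωB97M-V/def2-TZVP//B3LYP-D3(BJ)/def2-SVP in the gas phase. The distance between the two zeros can also be stated directly: counted from the complex of the two partners the barrier in electronic energy at B3LYP-D3(BJ)/def2-SVP in the gas phase is 8.9 kcal/mol higher than counted from the separated molecules. Keep basis-set superposition in mind: with a double-zeta basis, partners that sit close use each other's basis functions, so the complex and the saddle point both come out a few kcal/mol too low relative to the separated molecules.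

The question of method comes next, with the structures held as they are. Level after level on the same structures (the saddle point and the minima on both sides, from B3LYP-D3(BJ)/def2-SVP), the barrier in electronic energy above the separated molecules in the gas phase reads 6.6 kcal/mol at B3LYP-D3(BJ)/def2-SVP, 6.5 kcal/mol at B3LYP-D3(BJ)/6-31G(d), 9.0 kcal/mol at B3LYP-D3(BJ)/def2-TZVP and 11.6 kcal/mol at ωB97M-V/def2-TZVP. Two comparisons start from the method that produced the geometries. In electronic energy in the gas phase, the change from B3LYP-D3(BJ)/def2-SVP to B3LYP-D3(BJ)/6-31G(d)//B3LYP-D3(BJ)/def2-SVP moves the barrier, counted from the separated molecules, by 0.1 kcal/mol: the two values count as about the same. In electronic energy in the gas phase, the change from B3LYP-D3(BJ)/def2-SVP to B3LYP-D3(BJ)/def2-TZVP//B3LYP-D3(BJ)/def2-SVP raises the barrier, counted from the separated molecules, by 2.4 kcal/mol.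

Continuum media enter last, two models for each of two solvents. At B3LYP-D3(BJ)/def2-SVP, in electronic energy, a conductor-like polarizable continuum model of acetonitrile in place of the gas phase raises the barrier, counted from the separated molecules, by 2.5 kcal/mol; at B3LYP-D3(BJ)/def2-SVP, in electronic energy, the SMD (solvation model based on density) continuum model of acetonitrile in place of the gas phase raises the barrier, counted from the separated molecules, by 2.7 kcal/mol. At B3LYP-D3(BJ)/def2-SVP, in electronic energy, a conductor-like polarizable continuum model of toluene in place of the gas phase raises the barrier, counted from the separated molecules, by 1.3 kcal/mol; at B3LYP-D3(BJ)/def2-SVP, in electronic energy, the SMD (solvation model based on density) continuum model of toluene in place of the gas phase raises the barrier, counted from the separated molecules, by 2.2 kcal/mol.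

Where does the step lead? The path has a reaction energy that comes to -71.3 kcal/mol in electronic energy between the minima at the two ends of the path at B3LYP-D3(BJ)/def2-SVP in the gas phase. The same path shows a reaction energy that comes to -79.2 kcal/mol in electronic energy between the minima at the two ends of the path at ωB97M-V/def2-TZVP//B3LYP-D3(BJ)/def2-SVP in the gas phase.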